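`COc1ccc(/[CH:3]=[N+:9](/C)[O-:8])cc1.FC[C:6]#[CH:1]`

Two bonds have to be made in this step, C3-C1 and O8-C6, and no bond has to be broken outright. The reaction as drawn is `COc1ccc(/[CH:3]=[N+:9](/C)[O-:8])cc1.FC[C:6]#[CH:1]>>COc1ccc([C@H:3]2[N:9](C)[O:8][C:6](CF)=[CH:1]2)cc1`. The step drawn here, read from left to right, is a 1,3-dipolar cycloaddition of a nitrone to an alkyne.

On the left, C3 carries one hydrogen and a benzene ring with a methoxy group at the opposite ring position, and it is double-bonded to N9. N9 carries a methyl group and O8, and the formal charges stand on these two atoms, plus on N9 and minus on O8. In the alkyne, C1 is the terminal carbon with its hydrogen, and C6 carries the fluoromethyl group. C1 and C6 are the two carbons of the triple bond, while C3 and O8 are the two ends of the chain C3, N9, O8. C3 binds C1 and O8 binds C6, so the fluoromethyl group ends up on the ring carbon joined to O8. The ring on the right is five-membered. C3-N9 drops to a single bond, and the triple bond C1-C6 stands as a double bond on the right. N9-O8 is drawn as a single bond on both sides.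

The energy along the path is the next thing to follow, from the reactant end toward the product end. Two conventions hold from here on. Unless something else is named, an energy here is an electronic energy at B3LYP-D3(BJ)/def2-SVP in the gas phase and a barrier is counted from the complex of the two partners. The bond orders are of Wiberg's kind, in the IAO basis. Where on the path does the transition state lie? The transition state comes at 43% of the stretch of the path in which the bonds change. The atoms to look at there are C3 with C1 and O8 with C6. 43% into the stretch of the path in which the bonds change, the electronic energy at B3LYP-D3(BJ)/def2-SVP in the gas phase stands at 17.3 kcal/mol above the complex of the two partners; C3-C1 is 2.14 Å long (bond order 0.37), O8-C6 is 2.10 Å long (0.32).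

How high is the barrier to this step? The calculation gives a 17.3 kcal/mol barrier at B3LYP-D3(BJ)/def2-SVP in the gas phase, in electronic energy, above the complex of the two partners. Beside it stands a 19.2 kcal/mol barrier at ωB97M-V/def2-TZVP//B3LYP-D3(BJ)/def2-SVP in the gas phase, in electronic energy, above the complex of the two partners.

The same four atoms, C3, C1, O8 and C6, carry the next question. Is the transition state early or late? At the transition state the two forming bonds stand, on average, at 34% of their change in bond order; under 40% counts as early and over 60% as late, so it is early; the per cent of the stretch measures something else, the place on the way. Along the path the bonds change in one stage.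

The path goes on from the transition state toward the ring drawn on the right. What do C3-C1 and O8-C6 look like at the next point on the way? 74% into the stretch of the path in which the bonds change, the electronic energy at B3LYP-D3(BJ)/def2-SVP in the gas phase stands at 0.4 kcal/mol below the complex of the two partners; C3-C1 is 1.75 Å long (bond order 0.81), O8-C6 is 1.77 Å long (0.71). At 74% of that stretch the path is not yet at its end: the energy there lies 35.7 kcal/mol above the minimum at the product end of the path. The step carries a -36.1 kcal/mol reaction energy at B3LYP-D3(BJ)/def2-SVP in the gas phase, in electronic energy, between the minima at the two ends of the path.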